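Notes to self, starting from the drawing: `CS[C:2](=[S:9])[O:8][CH2:6]/[CH:1]=[CH:3]/F>>CS[C:2]([S:9][C@H:3](F)[CH:1]=[CH2:6])=[O:8]`. On the left, C6 is a methylene bound to O8, and its neighbour C1 is one carbon of the double bond C1-C3. C3, at the far end of that double bond, carries the fluorine and one hydrogen. C2 carries the methylsulfanyl group, O8 and the doubly bound S9. On the right, S9 is bound to C3, which still holds the fluorine, and C6 is a terminal methylene.

Reading across the arrow: the new bond S9-C3 forms and O8-C6 breaks. C2-O8 rises to a double bond and C6-C1 rises to a double bond. S9-C2 drops to a single bond and C1-C3 drops to a single bond.

The step drawn here, read from left to right, is a [3,3] rearrangement of an O-allylic thiono compound to the S-allylic thiolo compound, drawn as one step.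

In the calculation, the reacting atoms at the saddle point form a ring of six atoms, in a boat. So what is "the barrier" of this one saddle point? How high is it in each kind of energy, and from where is it counted?

Convention for these notes: energies are given in electronic energy at ωB97M-V/def2-TZVP//B3LYP-D3(BJ)/def2-SVP in the gas phase and a barrier is counted from the reactant at its lowest located minimum, unless something else is named. For the bare electronic energy, the step has a barrier of 30.7 kcal/mol at ωB97M-V/def2-TZVP//B3LYP-D3(BJ)/def2-SVP in the gas phase, in electronic energy, above the reactant at its lowest located minimum. Next on the ladder comes a barrier of 29.0 kcal/mol at ωB97M-V/def2-TZVP//B3LYP-D3(BJ)/def2-SVP in the gas phase, in electronic energy with zero-point energy, above the reactant at its lowest located minimum. Then there is a barrier of 28.8 kcal/mol at ωB97M-V/def2-TZVP//B3LYP-D3(BJ)/def2-SVP in the gas phase, in enthalpy, above the reactant at its lowest located minimum.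

The free energy of activation is the free energy of the transition state minus that of the reactant, at a chosen temperature and standard state.

With the harmonic treatment, the step has a barrier of 29.2 kcal/mol at ωB97M-V/def2-TZVP//B3LYP-D3(BJ)/def2-SVP in the gas phase, in free energy (harmonic, 1 atm), above the reactant at its lowest located minimum. Treating the low modes after Grimme gives a barrier of 29.2 kcal/mol at ωB97M-V/def2-TZVP//B3LYP-D3(BJ)/def2-SVP in the gas phase, in free energy (low modes after Grimme, 1 atm), above the reactant at its lowest located minimum. On that treatment, the other standard state brings a barrier of 29.2 kcal/mol at ωB97M-V/def2-TZVP//B3LYP-D3(BJ)/def2-SVP in the gas phase, in free energy (low modes after Grimme, 1 M), above the reactant at its lowest located minimum. The harmonic counterpart is a barrier of 29.2 kcal/mol at ωB97M-V/def2-TZVP//B3LYP-D3(BJ)/def2-SVP in the gas phase, in free energy (harmonic, 1 M), above the reactant at its lowest located minimum. For the level of the geometry I keep one shift: the barrier, counted from the reactant at its lowest located minimum, falls by 1.5 kcal/mol when free energy (low modes after Grimme, 1 atm) takes the place of electronic energy at B3LYP-D3(BJ)/def2-SVP in the gas phase.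

Now the starting point of the count. Every barrier so far starts from the reactant at its lowest located minimum. The minimum at the reactant end of the path is a starting point of its own, and the calculation has a barrier of 30.7 kcal/mol at ωB97M-V/def2-TZVP//B3LYP-D3(BJ)/def2-SVP in the gas phase, in electronic energy, above the minimum at the reactant end of the path.

Where does the step lead?

The step has a -5.9 kcal/mol reaction energy at B3LYP-D3(BJ)/def2-SVP in the gas phase, in electronic energy, between the minima at the two ends of the path.

The step also has a -8.3 kcal/mol reaction energy at ωB97M-V/def2-TZVP//B3LYP-D3(BJ)/def2-SVP in the gas phase, in electronic energy, between the minima at the two ends of the path.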